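Which number should I quote as "the barrier" of this step, when several are on offer?

Take the reaction as drawn, `Fc1cc(F)cc([C:6]#[N+:9][CH2-:7])c1.c1coc([C:4]#[N:2])n1>>Fc1cc(F)cc([C:6]2=[N:9][CH2:7][N:2]=[C:4]2c2ncco2)c1`, and name the bonds that have to be made: C6-C4 and C7-N2 are the two new bonds, and no bond has to be broken outright. C4-N2 and C6-N9 are each drawn triple on the left and double on the right. C6 carries the difluorophenyl ring, C7 is the methylene end bound to N9, and C4 carries the second molecule's ring. The product holds a new ring of five atoms.

The step drawn here, read from left to right, is a 1,3-dipolar cycloaddition of a nitrile ylide to a cyano group.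

So there is one saddle point, and there are two questions to put to it. In which kind of energy is its height given? And from which minimum is that height counted?

Let us fix a starting convention: what follows is electronic energy at ωB97M-V/def2-TZVP on geometries from B3LYP-D3(BJ)/def2-SVP in the gas phase, with each barrier counted from the separated molecules, wherever nothing else is named. The saddle point then has a 3.7 kcal/mol barrier at ωB97M-V/def2-TZVP//B3LYP-D3(BJ)/def2-SVP in the gas phase, in electronic energy, above the separated molecules.

Now go through the kinds of energy in turn. With zero-point energy, the step has a 4.6 kcal/mol barrier at ωB97M-V/def2-TZVP//B3LYP-D3(BJ)/def2-SVP in the gas phase, in electronic energy with zero-point energy, above the separated molecules. Enthalpy comes next, with a 4.4 kcal/mol barrier at ωB97M-V/def2-TZVP//B3LYP-D3(BJ)/def2-SVP in the gas phase, in enthalpy, above the separated molecules. Then comes free energy, where the calculation finds a 17.2 kcal/mol barrier at ωB97M-V/def2-TZVP//B3LYP-D3(BJ)/def2-SVP in the gas phase, in free energy (harmonic, 1 atm), above the separated molecules.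

The low modes can be treated another way. In the treatment after Grimme, each vibration's entropy lies between that of a harmonic oscillator and that of a free rotor, closer to the rotor the softer the vibration, while zero-point energy and enthalpy stay harmonic. That treatment gives an 18.5 kcal/mol barrier at ωB97M-V/def2-TZVP//B3LYP-D3(BJ)/def2-SVP in the gas phase, in free energy (low modes after Grimme, 1 atm), above the separated molecules.

The standard state is the remaining choice. Here the harmonic treatment gives a 15.3 kcal/mol barrier at ωB97M-V/def2-TZVP//B3LYP-D3(BJ)/def2-SVP in the gas phase, in free energy (harmonic, 1 M), above the separated molecules. The treatment after Grimme gives a 16.6 kcal/mol barrier at ωB97M-V/def2-TZVP//B3LYP-D3(BJ)/def2-SVP in the gas phase, in free energy (low modes after Grimme, 1 M), above the separated molecules.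

Now for the second question. The two molecules can also be taken as a complex at the reactant end of the path, and that complex is a zero of its own. Counted from there, the saddle point has a 10.6 kcal/mol barrier at ωB97M-V/def2-TZVP//B3LYP-D3(BJ)/def2-SVP in the gas phase, in electronic energy, above the complex of the two partners. From the same complex, the free energy count gives a 13.0 kcal/mol barrier at ωB97M-V/def2-TZVP//B3LYP-D3(BJ)/def2-SVP in the gas phase, in free energy (harmonic, 1 M), above the complex of the two partners.

Each of these is a correct answer, provided you say which one you are quoting. Finally, look at where the step leads.

The step has a -55.1 kcal/mol reaction energy at B3LYP-D3(BJ)/def2-SVP in the gas phase, in electronic energy, between the minima at the two ends of the path.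

It also has a -61.0 kcal/mol reaction energy at ωB97M-V/def2-TZVP//B3LYP-D3(BJ)/def2-SVP in the gas phase, in electronic energy, between the minima at the two ends of the path.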